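The forecaster thought at once of the oxygen radical in this drawing. The step as drawn is `c1ncnn1[C@H](C)C[CH2:7]OC(=O)c1ccccc1.[O:8][N:6]1C(=O)c2ccccc2C1=O>>c1ncnn1[C@@H](C[CH:7]OC(c1ccccc1)=O)C.[N:6]1(C(=O)c2c(cccc2)C1=O)[OH:8]`. The forecaster had the drawings, the bonds that change, the method and the questions, and no number. As drawn, the step is a hydrogen atom transfer to the phthalimide N-oxyl radical. In the drawing, C7 carries H7 and the oxygen of the ester group, and O8 is bonded to N6.

The forecaster reasoned that the new bond at O8 would be rather weak for a hydroxyl bond, since the parent oxyl was stabilised and its imide electron-poor; the second reason was mistaken, as an electron-poor imide makes that bond stronger than in an ordinary hydroxylamine. The forecaster judged the C7-H7 bond to be fairly strong. The forecaster thought an oxygen lone pair next to a radical would normally help; the forecaster reasoned that the ester carbonyl would draw that lone pair away. The forecaster concluded that the step would be uphill. Polar effects were expected to work against the step too. The forecaster argued that the electrophilic oxyl would want a hydridic hydrogen, while C7 would be depleted of electron density by the ester group and the triazole-bearing carbon. The forecaster reasoned that weak contacts between the aromatic rings and the polar imide would add a little to the climb, since some should loosen as the reacting atoms were pulled into line. The forecaster inferred its barrier from these points. The forecaster reasoned that an uphill step should have a late transition state, with H7 nearer O8 than C7. The forecaster inferred the two lengths from that picture.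

Gas-phase electronic energy is meant, counted from the partners' complex. The neural network potential OrbMol v2 produced both geometries and energies. The potential was trained to match ωB97M-V with def2-TZVPD. A small network taught on like steps at the potential's target DFT level adjusted the electronic energies and left the geometries unchanged.

How high is the climb? The step has a barrier that comes to 25.4 kcal/mol. The blind guess of 18.0 kcal/mol for the barrier ended up 7.4 kcal/mol too low. The same step carries an energy change of 15.3 kcal/mol between the path's two minima, the products lying together as one complex. The barrier counts from a single conformer and arrangement of the partners, and a lower one may exist.

Now the atoms themselves. On the imide, the calculation yields an N6-O8 distance of 1.25 Å at the path's reactant end, N6-O8 measuring 1.33 Å at the saddle point and N6-O8 measuring 1.37 Å at the end of the path. Turning to the carbon, the optimised structures have a C7-H7 distance of 1.09 Å at the reactant end of the path and C7-H7 measuring 1.33 Å at the saddle. The guess of 1.33 Å for C7-H7 came out right to the printed digit. Over at the oxygen, the computed structures show H7-O8 measuring 0.98 Å at the end of the path and H7-O8 measuring 1.21 Å at the saddle. The guess of 1.18 Å for H7-O8 ended up 0.03 Å too short. Zero-point energy is missing from the electronic energies, and a hydrogen moves in this step.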